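No bond has to be broken outright in `C[C:6]#[N+:3][C-:7](c1ccccc1Cl)[CH:8]=[CH2:4]>>C[C:6]1=[N:3][C:7](c2ccccc2Cl)=[CH:8][CH2:4]1`: C6-C4 is the one bond to be made.

As drawn, from left to right, this step is a 1,5-electrocyclisation of a C-vinyl nitrile ylide.

What is the starting molecule? It is an open chain, neutral overall, with two formal charges: plus on N3 and minus on C7. C6 bears a methyl group and stands in a triple bond to N3. N3 is joined by a single bond to C7. C7 bears a phenyl ring with a chlorine ortho to the point of attachment, and it is also joined to C8, which bears one hydrogen. C8 stands in a double bond to C4, a methylene end.

Where do the two ends of the new bond lie? The labelled chain runs C6, N3, C7, C8, C4, five atoms long, and C6 and C4 are its two ends. The methyl group sits on the one end, two hydrogens on the other, and the chlorophenyl ring on the middle atom, C7.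

Which bonds change as drawn? The triple bond C6-N3 becomes a double bond. C8-C4 drops to a single bond. C7-C8 rises to a double bond. C7-N3 is drawn single on both sides.

What is new in the product? It holds a ring of five atoms, closed by C6-C4, and it carries no formal charges. C6 now bears the methyl group, N3 and C4, and C4 is a ring methylene.

Electronic energies in the gas phase, barriers from the reactant at its lowest located minimum; both levels on geometries from B3LYP-D3(BJ)/def2-SVP. At B3LYP-D3(BJ)/def2-SVP this step's barrier is 12.9 kcal/mol, at B3LYP-D3(BJ)/def2-TZVP 11.7 kcal/mol: a move by -1.2 kcal/mol. Over 39 steps of the class, computed alike, that change has a median of -0.7 kcal/mol; its middle eight tenths run from -1.1 kcal/mol to -0.5 kcal/mol: this step lies under the lower end of that span. A next step of this class computed alike: its barrier at B3LYP-D3(BJ)/def2-SVP plus the class's median, give or take 0.4 kcal/mol, is what to expect at B3LYP-D3(BJ)/def2-TZVP: it held in eight of ten or more of these steps. On this step itself 12.9 kcal/mol with the median added gives 12.2 kcal/mol, 0.5 kcal/mol from the 11.7 kcal/mol at B3LYP-D3(BJ)/def2-TZVP: outside that allowance; without the median added the miss is 1.2 kcal/mol; this step is itself among the 39 steps counted.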